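`O=c1o[cH:2][cH:5][cH:1][cH:6]1.c1csc([C:3]#[CH:8])c1`

C2 of the pyrone is bonded to the ring oxygen, and C6 is bonded to the carbonyl carbon. C5 and C1 stand between them, each with one hydrogen. The ring of the pyrone has six atoms as drawn. On the alkyne, the end carbon C8 carries one hydrogen and the inner carbon C3 carries the thiophene ring. As drawn, the step reads `O=c1o[cH:2][cH:5][cH:1][cH:6]1.c1csc([C:3]#[CH:8])c1>>O=C1O[C@@H:2]2[CH:5]=[CH:1][C@H:6]1[C:3](c1cccs1)=[CH:8]2`. As drawn, from left to right, this step is a Diels-Alder reaction of a 2-pyrone with an alkyne. Two bonds form, C2-C8 and C6-C3, and the drawn product has double bonds at C1-C5 and C3-C8. C2 and C6 stay joined through the ring oxygen and the carbonyl carbon, which now make up a bridge. C3 keeps the thiophene ring in the drawn product, and C8 keeps its hydrogen.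

The forecaster mistook C2 next to the ring oxygen for the electron-richer end of the pyrone, which is in fact C6, and so expected C2 to attack the unsubstituted alkyne carbon C8. The forecaster reasoned that the thiophene ring could stabilise charge building up at C3 once C2-C8 had started to form. The forecaster concluded that C2-C8 would run ahead of C6-C3 along the path. The forecaster reasoned that an alkyne would be a poorer partner than an alkene. It reasoned that the pyrone would resist giving up the stabilisation of its ring. Both costs should show in the barrier. The forecaster expected a single stage with no intermediate and a transition state midway along the path.

Now for the path itself. The level is B3LYP-D3(BJ)/def2-SVP in the gas phase and the energies are given in electronic energy, unless something else is named; a barrier is counted from the complex of the two partners. Bond orders are Wiberg bond orders in the IAO basis. Take the pair C2-C8 and C6-C3: 3% into the stretch of the path in which the bonds change, the electronic energy at B3LYP-D3(BJ)/def2-SVP in the gas phase stands at 13.5 kcal/mol above the complex of the two partners; C6-C3 is 2.99 Å long (bond order 0.03), C2-C8 is 2.39 Å long (0.09).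

Where does the transition state lie? The transition state comes at 28% of the stretch of the path in which the bonds change. At that point, turn to the same pair of bonds: 28% into the stretch of the path in which the bonds change, the electronic energy at B3LYP-D3(BJ)/def2-SVP in the gas phase stands at 24.5 kcal/mol above the complex of the two partners; C6-C3 is 2.83 Å long (bond order 0.14), C2-C8 is 1.90 Å long (0.52). C2-C8 is further along than C6-C3 at the transition state. The blind forecast that the transition state would be central does not hold: judged by how far the bond changes have come at the transition state, 33% on average (under 40% early, over 60% late), the transition state is early; the per cent of the stretch says where it lies on the way, which is another measure.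

How high is the barrier? The calculation gives a barrier in electronic energy above the complex of the two partners at ωB97M-V/def2-TZVP//B3LYP-D3(BJ)/def2-SVP in the gas phase that comes to 30.7 kcal/mol. Beside it stands a barrier in electronic energy above the complex of the two partners at B3LYP-D3(BJ)/def2-SVP in the gas phase that comes to 24.5 kcal/mol. The blind forecast of 25.0 kcal/mol for the barrier in electronic energy above the complex of the two partners at B3LYP-D3(BJ)/def2-SVP in the gas phase came out 0.5 kcal/mol too high, which counts as a hit.

Do the two new bonds change together or one after the other? C2-C8 reaches half of its change at 27% of the stretch of the path in which the bonds change, and C6-C3 reaches half of its change at 67% of that stretch. Turning to the sequence: the blind forecast that C2-C8 would change before C6-C3 along the path holds: along the path C6-C3 lags behind C2-C8. The forecast that the path would run in one stage holds: along the path the bonds change in one stage.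

Back to C6-C3 and C2-C8 once more: 98% into the stretch of the path in which the bonds change, the electronic energy at B3LYP-D3(BJ)/def2-SVP in the gas phase stands at 14.4 kcal/mol below the complex of the two partners; C6-C3 is 1.65 Å long (bond order 0.87), C2-C8 is 1.53 Å long (0.98). At 98% of that stretch the path is not yet at its end: the energy there lies 15.1 kcal/mol above the minimum at the product end of the path. The step carries a reaction energy in electronic energy between the minima at the two ends of the path at B3LYP-D3(BJ)/def2-SVP in the gas phase that comes to -29.5 kcal/mol.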